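How does a methylene carbon exchange an oxygen neighbour for the carbon next door, and what does that exchange cost? The reactant is `C[O+]=[C-:1][O:6][CH2:7]CO`. Its atom C1 carries a formal negative charge and sits between two oxygens: the positively charged oxygen of the methoxy group on one side and O6 on the other. O6 in turn holds the methylene carbon C7, which continues through a second methylene group to a hydroxyl group. The product is `CO[C:1](=[O:6])[CH2:7]CO`, a methyl ester in which C7 is bonded directly to C1 and O6 is the carbonyl oxygen. Setting the two drawings side by side gives the list of changes. O6-C7 breaks. C1-C7 forms. C1-O6, drawn single in the reactant, rises to a double bond in the product, while the bond between C1 and the methoxy oxygen drops from double to single. The formal charges on C1 and on the methoxy oxygen are absent from the product drawing. The three reacting atoms C1, O6 and C7 are mutually adjacent, so the transition state contains a ring of three atoms, with C7 held between the oxygen it gives up and the carbon it takes on.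

What remains open is the geometry of that triangle. How stretched is the breaking bond, and how close is the new one? For reference, the calculation gives O6-C7 measuring 1.45 Å in the reactant as the data set optimised it, and C1-C7 measuring 1.51 Å in the product as the data set optimised it. At the saddle point the triangle has O6-C7 at 1.85 Å and C1-C7 at 1.95 Å at the transition state.

Distances alone do not tell what share of each change has been made; bond orders do. Here bond orders are Wiberg bond orders in the IAO basis and charges are IAO charges, at B3LYP-D3(BJ)/def2-SVP on the data set's geometries. The calculation gives a bond order of 0.41 for O6-C7 at the transition state and a bond order of 0.47 for C1-C7. Expressed as shares, O6-C7 stands at 59% of its change in bond order, and C1-C7 stands at 47% of its change in bond order. For the pair, the two forming and breaking bonds have made 53% of their change in bond order on average. The third side of the ring shows a bond order of 1.48 for C1-O6. Does the saddle point look like the reactant or like the product? By the bond orders, this is a central transition state.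

Where does the charge sit while C7 is shared between two partners? On the oxygen the calculation finds -0.31 e on O6 in the reactant as the data set optimised it and -0.44 e on O6 at the transition state. On the carbon that receives the methylene group it finds 0.08 e on C1 in the reactant as the data set optimised it and 0.19 e on C1 at the transition state.

How high is the saddle point, and how do the two sides compare? For what comes next, energies are given in electronic energy with zero-point energy at B97-D3/def2-mSVP in the gas phase, unless something else is named, and a barrier is counted from the reactant as the data set optimised it. The energies at B97-D3/def2-mSVP are those of the data set of Grambow, Pattanaik and Green; the set checked that the motion of the imaginary mode fits the bonds that change and reports no path followed down from the saddle point; bond orders, charges and any energy named at B3LYP-D3(BJ)/def2-SVP are ours, on the data set's geometries. The data set lists this step in the opposite direction: the side told here as the reactant is the one that it lists as the product, and the barrier told here is counted from the data set's own energies of the saddle point and of that side. The calculation gives a 40.3 kcal/mol barrier in electronic energy with zero-point energy at B97-D3/def2-mSVP in the gas phase (above the reactant as the data set optimised it). Between the charged reactant and the ester it gives a reaction energy in electronic energy with zero-point energy at B97-D3/def2-mSVP in the gas phase (between the two sides as the data set optimised them) that comes to -57.7 kcal/mol. For the way back, from the ester to the three-membered saddle point, it gives a reverse barrier in electronic energy with zero-point energy at B97-D3/def2-mSVP in the gas phase (above the product as the data set optimised it) that comes to 98.0 kcal/mol.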